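The forecaster could see the drawn structures, the list of bonds that change, the method and the medium; it could see no length, no bond order and no energy of the calculation. The reactant is `[H]/N=[C:5](/N)[CH2:8][CH2:3][NH2:6]`. In it the amidine carbon C5 carries an imino nitrogen, an amino group and the methylene carbon C8. C8 is bonded to a second methylene carbon, C3, and C3 bears the primary amino nitrogen N6. The products are `[CH2:8]=[CH2:3]` and `N=[C:5](N)[NH2:6]`. The drawings of the two sides can be set side by side. C5-N6 forms. C8-C5 breaks. C3-N6 breaks. C8-C3, drawn single in the reactant, rises to a double bond in the two-carbon product. The four reacting atoms N6, C3, C8 and C5 make up a ring of four atoms at the transition state.

The forecaster reasoned that a ring of four centres would give poor overlap for making the new bond while the breaking bonds come apart. It reasoned that no hydrogen or other atom could relay the change through a wider ring, so the barrier should stand well above that of a six-centre step. The forecaster thought that the amidine carbon could accept the lone pair of the approaching nitrogen, and it thought that delocalisation in the developing three-nitrogen fragment would offset part of the cost. The forecaster judged the amino nitrogen a fair migrating group, but it judged that nitrogen a poor leaving group from a saturated carbon when nothing helps from outside. Both breaking bonds were expected to be strongly stretched at the saddle point. The forecaster expected the carbon-carbon break to be stretched the further of the two, because it thought the two alkene carbons would rehybridise late. With the breaking bonds substantially broken and the new bond partly made, the forecaster pictured a central transition state.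

The geometry comes next. The calculation places 1.54 Å for C5-N6 and 2.29 Å for C8-C5 and 1.68 Å for C3-N6 at the transition state. What these distances mean for the bonding needs a definition: the bond orders are of Wiberg's kind, in the IAO basis and the charges are IAO charges, at B3LYP-D3(BJ)/def2-SVP on the data set's geometries. On the new bond, C5-N6 stands at 74% of its change in bond order at the transition state. On the two breaking bonds, C8-C5 stands at 71% of its change in bond order, and C3-N6 stands at 34% of its change in bond order. The same two bonds can be set against each other directly: the bond order of C3-N6 at the transition state, 0.68, is larger than that of C8-C5, 0.29. The calculation also gives a bond order of 1.23 for C8-C3 at the transition state. Over the whole set, the three forming and breaking bonds have made 60% of their change in bond order on average, and the calculation gives a synchronicity of 0.78 at the transition state. The charges show where the electrons sit in the four-membered ring: the calculation gives a charge of -0.56 e on C8 at the transition state and a charge of 0.35 e on C5.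

The energies need their convention: barriers are counted from the reactant as the data set optimised it on its own; unless something else is named they are given in electronic energy, in the gas phase, at B3LYP-D3/TZVP. Bond orders and charges are ours, at B3LYP-D3(BJ)/def2-SVP on the geometries of the RGD1 data set; the energies are that set's own, at B3LYP-D3/TZVP; the set assigned the saddle point to this reaction with a trained classifier, and it reports no path followed from it at a DFT level. For the forward step the calculation gives a 78.1 kcal/mol barrier in electronic energy at B3LYP-D3/TZVP in the gas phase (above the reactant as the data set optimised it on its own). The balance of the two sides comes out as a 15.1 kcal/mol reaction energy in electronic energy at B3LYP-D3/TZVP in the gas phase (between the molecules of the two sides, each as the data set optimised it on its own). For the way back the calculation gives a reverse barrier of 63.0 kcal/mol in electronic energy at B3LYP-D3/TZVP in the gas phase (above the separate products, each as the data set optimised it on its own).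

The verdicts can now be taken item by item. On the position of the saddle point: the blind forecast that the transition state would be central holds: this is a central transition state. On the carbon-carbon break: the blind forecast of 2.15 Å for C8-C5 at the transition state is 0.14 Å shorter than the calculated value and counts as a hit. On the carbon-nitrogen break: the forecast of 2.05 Å for C3-N6 is 0.37 Å longer than the calculated value. On the height of the barrier: the blind forecast of 58.0 kcal/mol for the barrier in electronic energy at B3LYP-D3/TZVP in the gas phase (above the reactant as the data set optimised it on its own) lies 20.1 kcal/mol under the calculated value.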